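`C[C:8]1=[C:2](c2cccc(F)c2)[C@@H:4]2CC[C@H:7]1[C:1]2=[O:6]>>C[C:8]1=[CH:7]CC[CH:4]=[C:2]1c1cccc(F)c1.[C-:1]#[O+:6]`

`C[C:8]1=[C:2](c2ccc(Cl)cc2)[C@H:4]2CC[C@@H:7]1[C:1]2=[O:6]>>C[C:8]1=[CH:7]CC[CH:4]=[C:2]1c1ccc(Cl)cc1.[C-:1]#[O+:6]`

As drawn, from left to right, either reaction is a cheletropic loss of carbon monoxide from a cyclic ketone to a diene.

The 3-fluorophenyl member and the 4-chlorophenyl member share one core and one set of reacting atoms. Each starting molecule is a bicyclic ketone: a six-membered ring with one double bond, bridged across by a carbonyl carbon. That carbonyl carbon, C1, carries O6 and is joined to the two bridgehead carbons, C4 and C7. Two methylene groups link C4 and C7 on one side. On the other side stands the double bond C2-C8, with C2 attached to C4 and C8 attached to C7. A methyl group sits on C8.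

In both members, C4-C1 breaks and C7-C1 breaks, and no new link between atoms is made. C2-C8 drops to a single bond, C4-C2 and C8-C7 each rise to a double bond, and C1-O6 rises to a triple bond. C1 and O6 are set free as carbon monoxide. The other product is a diene, whose ring has six atoms and still carries the methyl group and the aryl group on neighbouring carbons.

The one change is the aryl group on C2. The 3-fluorophenyl member has fluorine meta to the ring carbon bonded to C2, and the 4-chlorophenyl member has chlorine para to it. C2 belongs to two bonds that change order, and it stands next to C4, which loses its bond to C1. The halogen atom stands further off, out on the aryl ring.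

The geometries come from the gas phase for both media; the barriers are given in electronic energy, all of them at B3LYP-D3(BJ)/def2-SVP; either member's barrier starts from the reactant at its lowest located minimum; at 1.0 kcal/mol or less a gap counts as too close to call.

In the gas phase the barrier is 36.5 kcal/mol for the 3-fluorophenyl member and 37.6 kcal/mol for the 4-chlorophenyl member: the 3-fluorophenyl member has the lower barrier, by 1.1 kcal/mol.

The barriers in a conductor-like polarizable continuum model of acetonitrile are 38.7 kcal/mol for the 3-fluorophenyl member and 39.9 kcal/mol for the 4-chlorophenyl member; between the two lies a gap of 1.2 kcal/mol, the 3-fluorophenyl member being the lower.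

Set against the gas phase, the conductor-like model of acetonitrile moves the 3-fluorophenyl member's barrier by +2.2 kcal/mol and the 4-chlorophenyl member's by +2.3 kcal/mol; the 4-chlorophenyl member's barrier less the 3-fluorophenyl member's makes a gap of +1.1 kcal/mol before the change and of +1.2 kcal/mol after, a move of 0.1 kcal/mol.

With 320 pairs of 264 reactions of this class counted, the sizes of the moves have these medians: 2.0 kcal/mol for a barrier, 0.3 kcal/mol for a gap; for eight of ten gaps the move is 0.6 kcal/mol or less; counted over the 131 pairs whose gap is called in the gas phase: the same order in the conductor-like model of acetonitrile in 116, the other order in none, too close to call in 15; this pair is one of those counted.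

With a further pair of the class in view, the gap in the conductor-like model of acetonitrile is estimated as the gap in the gas phase, plus or minus 0.6 kcal/mol in eight cases of ten; the barriers themselves move at least twice as far: 2.0 kcal/mol in the median against 0.3 kcal/mol; these numbers leave aside how near the continuum model comes to the truth.

Worked on this pair: a move of 0.1 kcal/mol, within the allowance of 0.6 kcal/mol; the pair's order holds: the 3-fluorophenyl member has the lower barrier in the gas phase and in the conductor-like model of acetonitrile.

How often such an estimate holds was counted on some computed cases of the class; for further cases it may hold less often.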